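Reading the drawing as a bench chemist, start with what sits around the reacting atoms in `F[B-:1](F)([CH2:9][CH:8]=[CH2:3])[N+:6](CC1CC1)=[CH2:5]>>F[B:1](F)[N:6](CC1CC1)[CH2:5][CH2:3][CH:8]=[CH2:9]`. B1 carries two fluorines and an allyl chain, attached through its methylene carbon C9, and the same boron is bonded to N6. N6 carries a cyclopropylmethyl group and a double bond to C5, a methylene carbon with no other group on it.

The step drawn here, read from left to right, is a transfer of the allyl group from boron to the imine carbon within the adduct of an allylborane with an imine, over a ring of six, giving an aminoborane.

The reactant `[CH2:3]=[CH:8][CH2:9][B-:1](F)(F)[N+:6](=[CH2:5])CC1CC1` is one molecule with formal charges on neighbouring atoms: minus on B1, plus on N6. At the other end of the allyl chain stands C3, a methylene carbon double-bonded to C8, and C8 carries one hydrogen and links to C9. The new carbon-carbon bond C3-C5 joins that end of the chain to the imine carbon. C9-B1 breaks, and the chain comes away from boron. Inside the chain, C3-C8 drops to a single bond and C8-C9 rises to a double bond. N6-C5 drops to a single bond as well. The product `[CH2:9]=[CH:8][CH2:3][CH2:5][N:6](CC1CC1)[B:1](F)F` has no formal charges: B1 bears two fluorines and N6, and N6 carries the boron, the cyclopropylmethyl group and a four-carbon chain that ends in the methylene carbon C9.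

The two barriers told here count from the reactant at its lowest located minimum; in this class one molecule passes through the saddle point; all at B3LYP-D3(BJ)/def2-SVP, geometries and harmonic frequencies too, as an ideal gas at 298.15 K and 1 atm. The transition state computed for this step is a boat. A Gibbs free energy of activation adds to the electronic barrier the changes in zero-point energy, thermal enthalpy and, times minus the temperature, entropy. +1.5 kcal/mol: that is the correction of this step, whose barrier is 12.5 kcal/mol in electronic energy and 14.0 kcal/mol in free energy. Counted over 192 of the class's steps, the correction has a median of +1.6 kcal/mol; the middle four fifths reach from +1.0 kcal/mol to +2.4 kcal/mol; the step told here lies inside that range. With 1.6 kcal/mol added, the electronic barrier met the barrier in free energy within 0.8 kcal/mol in at least four of five counted steps; the same serves for a further step of the class. For this step the sum is 14.1 kcal/mol, the computed barrier 14.0 kcal/mol: a gap of 0.1 kcal/mol, inside the margin.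

How often such an estimate holds was counted on some computed cases of the class; for further cases it may hold less often.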